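`C[C:9](C)([CH:6]=O)[C:4](=O)[CH2:7]N`

Four atoms carry the change in this step, and at the saddle point they form a ring of four atoms: C4, C7, C6 and C9. What has to be known before any energy is named? The structures. The reactant `C[C:9](C)([CH:6]=O)[C:4](=O)[CH2:7]N` has C9 as a carbon with two methyl groups, the carbonyl carbon C6 and the carbonyl carbon C4. C4 also carries C7, a methylene carbon bearing the amino group. In the products `C[C:9](C)=[C:4]=O` and `N[CH2:7][CH:6]=O`, C7 is bonded to C6. So C7-C6 forms, C9-C6 breaks, C7-C4 breaks and C9-C4 rises to a double bond. The molecule comes apart into two, one holding C9 and C4, the other holding C7 and C6.

Where was this saddle point found? It was optimised, along with the minima on both sides, at B3LYP-D3(BJ)/def2-SVP. Every further level here is a single point on those geometries. A barrier is always a barrier at some level, and that leaves questions open. How high is the saddle point at the level of the optimisation? What does each single point give for it? And what is the reaction energy at each level?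

Energies are given in electronic energy at B3LYP-D3(BJ)/def2-SVP in the gas phase, unless something else is named, and a barrier is counted from the minimum at the reactant end of the path. On that footing, the step has a 75.8 kcal/mol barrier in electronic energy above the minimum at the reactant end of the path at B3LYP-D3(BJ)/def2-SVP in the gas phase. The first single point keeps the basis set and gives a 76.0 kcal/mol barrier in electronic energy above the minimum at the reactant end of the path at B3LYP/def2-SVP//B3LYP-D3(BJ)/def2-SVP in the gas phase. The next changes both functional and basis set, and it comes out with a 77.4 kcal/mol barrier in electronic energy above the minimum at the reactant end of the path at M06-2X/def2-TZVP//B3LYP-D3(BJ)/def2-SVP in the gas phase. The last, on the basis set of the one before, arrives at a 78.8 kcal/mol barrier in electronic energy above the minimum at the reactant end of the path at ωB97M-V/def2-TZVP//B3LYP-D3(BJ)/def2-SVP in the gas phase.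

The two ends of the path need the same scrutiny. How far apart do the minima lie? The calculation gives a reaction energy in electronic energy between the minima at the two ends of the path at B3LYP-D3(BJ)/def2-SVP in the gas phase that comes to 22.1 kcal/mol. The first single point brings a reaction energy in electronic energy between the minima at the two ends of the path at B3LYP/def2-SVP//B3LYP-D3(BJ)/def2-SVP in the gas phase that comes to 19.5 kcal/mol. Next stands a reaction energy in electronic energy between the minima at the two ends of the path at M06-2X/def2-TZVP//B3LYP-D3(BJ)/def2-SVP in the gas phase that comes to 23.0 kcal/mol. The last entry is a reaction energy in electronic energy between the minima at the two ends of the path at ωB97M-V/def2-TZVP//B3LYP-D3(BJ)/def2-SVP in the gas phase that comes to 23.9 kcal/mol.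

What remains is the size and direction of each difference in the barrier, taken in the same order. Set against B3LYP-D3(BJ)/def2-SVP, B3LYP/def2-SVP//B3LYP-D3(BJ)/def2-SVP moves the barrier, counted from the minimum at the reactant end of the path, by 0.2 kcal/mol, which counts as about the same, both in electronic energy in the gas phase. Next, set against B3LYP-D3(BJ)/def2-SVP, M06-2X/def2-TZVP//B3LYP-D3(BJ)/def2-SVP raises the barrier, counted from the minimum at the reactant end of the path, by 1.6 kcal/mol, both in electronic energy in the gas phase. And for the last single point, set against B3LYP-D3(BJ)/def2-SVP, ωB97M-V/def2-TZVP//B3LYP-D3(BJ)/def2-SVP raises the barrier, counted from the minimum at the reactant end of the path, by 3.1 kcal/mol, both in electronic energy in the gas phase.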